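`CC[S-:8].CC(C)(C)[S:6][S:5]C`

Notes to self: one saddle point, several numbers for its barrier.

Read the groups off the drawing. S8 carries an ethyl group and the formal negative charge. S6 carries a tert-butyl group, S5 a methyl group, and these two sulfurs are joined to each other. The step as drawn: `CC[S-:8].CC(C)(C)[S:6][S:5]C>>CC[S:8][S:6]C(C)(C)C.C[S-:5]`.

As drawn, from left to right, this step is a thiol-disulfide exchange, in which a thiolate attacks one sulfur of a disulfide and the other sulfur leaves as a thiolate.

This calculation treats one thiolate anion and one disulfide in a continuum model of the solvent, with no explicit solvent molecule and with no thiol or added base.

Two bonds change: S8-S6 forms and S6-S5 breaks. S6 keeps its tert-butyl group and gains the ethyl sulfur as its new partner, and S5 leaves with its methyl group and the negative charge.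

How high is the climb to the saddle point of this exchange? What becomes of that number when the kind of energy changes? And what becomes of it on the same geometries at other levels and in other media?

Begin with the bare electronic energy. Unless something else is named, an energy here is an electronic energy at ωB97M-V/def2-TZVP on geometries from B3LYP-D3(BJ)/ma-def2-SVP (with p functions on hydrogen) in a conductor-like polarizable continuum model of water and a barrier is counted from the separated molecules; the geometries were optimised in that medium too. For this saddle point the calculation gives a 15.3 kcal/mol barrier at ωB97M-V/def2-TZVP//B3LYP-D3(BJ)/ma-def2-SVP (with p functions on hydrogen) in a conductor-like polarizable continuum model of water, in electronic energy, above the separated molecules.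

Now the kinds of energy, one at a time. With zero-point energy comes a 15.5 kcal/mol barrier at ωB97M-V/def2-TZVP//B3LYP-D3(BJ)/ma-def2-SVP (with p functions on hydrogen) in a conductor-like polarizable continuum model of water, in electronic energy with zero-point energy, above the separated molecules. Enthalpy brings a 15.8 kcal/mol barrier at ωB97M-V/def2-TZVP//B3LYP-D3(BJ)/ma-def2-SVP (with p functions on hydrogen) in a conductor-like polarizable continuum model of water, in enthalpy, above the separated molecules. Set beside the bare electronic energy, the barrier, counted from the separated molecules, moves by 0.2 kcal/mol when electronic energy with zero-point energy takes the place of electronic energy at B3LYP-D3(BJ)/ma-def2-SVP (with p functions on hydrogen) in a conductor-like polarizable continuum model of water: the two values count as about the same, and the barrier, counted from the separated molecules, moves by 0.5 kcal/mol when enthalpy takes the place of electronic energy at B3LYP-D3(BJ)/ma-def2-SVP (with p functions on hydrogen) in a conductor-like polarizable continuum model of water: the two values count as about the same.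

Free energy is the next kind, and the saddle point stands at a 25.8 kcal/mol barrier at ωB97M-V/def2-TZVP//B3LYP-D3(BJ)/ma-def2-SVP (with p functions on hydrogen) in a conductor-like polarizable continuum model of water, in free energy (harmonic, 1 atm), above the separated molecules. The low modes after Grimme give a 27.5 kcal/mol barrier at ωB97M-V/def2-TZVP//B3LYP-D3(BJ)/ma-def2-SVP (with p functions on hydrogen) in a conductor-like polarizable continuum model of water, in free energy (low modes after Grimme, 1 atm), above the separated molecules.

A standard state is the reference concentration at which each dissolved species is taken to stand when its free energy is counted.

Changing that reference gives a 23.9 kcal/mol barrier at ωB97M-V/def2-TZVP//B3LYP-D3(BJ)/ma-def2-SVP (with p functions on hydrogen) in a conductor-like polarizable continuum model of water, in free energy (harmonic, 1 M), above the separated molecules. With the low modes treated after Grimme as well, the calculation has a 25.6 kcal/mol barrier at ωB97M-V/def2-TZVP//B3LYP-D3(BJ)/ma-def2-SVP (with p functions on hydrogen) in a conductor-like polarizable continuum model of water, in free energy (low modes after Grimme, 1 M), above the separated molecules. Counted as a shift, the barrier, counted from the separated molecules, rises by 10.3 kcal/mol when free energy (low modes after Grimme, 1 M) takes the place of electronic energy at B3LYP-D3(BJ)/ma-def2-SVP (with p functions on hydrogen) in a conductor-like polarizable continuum model of water.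

Next the level of theory, with the geometries held as they are. Level after level on the same structures (the saddle point and the minima on both sides, from B3LYP-D3(BJ)/ma-def2-SVP (with p functions on hydrogen)), the barrier in electronic energy above the separated molecules in a conductor-like polarizable continuum model of water reads 7.6 kcal/mol at B3LYP-D3(BJ)/ma-def2-SVP (with p functions on hydrogen), 9.6 kcal/mol at B3LYP-D3(BJ)/def2-TZVP, 10.9 kcal/mol at PBE0-D3(BJ)/def2-TZVP and 15.3 kcal/mol at ωB97M-V/def2-TZVP.

Last come the solvent shifts. The barrier, counted from the separated molecules, rises by 17.2 kcal/mol on the way from the gas phase into a conductor-like polarizable continuum model of dichloromethane, at B3LYP-D3(BJ)/ma-def2-SVP (with p functions on hydrogen), both on the geometries optimised in a conductor-like polarizable continuum model of water, in electronic energy. For the next medium, the barrier, counted from the separated molecules, rises by 18.8 kcal/mol on the way from the gas phase into a conductor-like polarizable continuum model of acetonitrile, at B3LYP-D3(BJ)/ma-def2-SVP (with p functions on hydrogen), both on the geometries optimised in a conductor-like polarizable continuum model of water, in electronic energy. For the third, the barrier, counted from the separated molecules, rises by 19.1 kcal/mol on the way from the gas phase into a conductor-like polarizable continuum model of water, at B3LYP-D3(BJ)/ma-def2-SVP (with p functions on hydrogen), both on the geometries optimised in a conductor-like polarizable continuum model of water, in electronic energy.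

Now where the step leads. The step ends with a 0.7 kcal/mol reaction energy at ωB97M-V/def2-TZVP//B3LYP-D3(BJ)/ma-def2-SVP (with p functions on hydrogen) in a conductor-like polarizable continuum model of water, in electronic energy, between the minima at the two ends of the path. The same path has a 0.6 kcal/mol reaction energy at B3LYP-D3(BJ)/ma-def2-SVP (with p functions on hydrogen) in a conductor-like polarizable continuum model of water, in electronic energy, between the minima at the two ends of the path.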